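Which bonds are lost and which change their order in the step `COC(=O)[C:6]1=[C:1](COC(C)=O)[CH2:9][S:5](=O)(=O)[CH2:4]1>>COC(=O)[C:6]([C:1](COC(C)=O)=[CH2:9])=[CH2:4].O=[S:5]=O`, and what sits at the atoms that react?

The sulfur S5 carries two oxo oxygens and is bonded to the methylene carbons C4 and C9, each of which has two hydrogens. Next to C4 stands C6, which bears the methyl ester group through that group's carbonyl carbon. Next to C9 stands C1, which bears an acetoxymethyl group: a methylene carbon on C1, an oxygen on that carbon, and an acetyl group on the oxygen. C1 and C6 are joined by a double bond. As drawn, from left to right, this step is a cheletropic loss of sulfur dioxide from a 3-sulfolene to a diene.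

The reactant `COC(=O)[C:6]1=[C:1](COC(C)=O)[CH2:9][S:5](=O)(=O)[CH2:4]1` is a single molecule with a ring of five atoms: S5, C4, C6, C1 and C9. The product side holds two molecules. One is the open-chain diene `[CH2:9]=[C:1](COC(C)=O)[C:6](=[CH2:4])C(=O)OC`, whose four-carbon backbone runs C4, C6, C1, C9, with a methylene end at C4 and another at C9. The other is sulfur dioxide `O=[S:5]=O`, which consists of S5 and its two oxygens. Two bonds break, C9-S5 and C4-S5, and no bond forms between atoms that were apart in the reactant. C9-C1 rises to a double bond, C6-C4 rises to a double bond, and C1-C6 drops to a single bond.

The geometries come from B3LYP-D3(BJ)/def2-SVP and stay the same at both levels; reaction energies are differences between the separate, relaxed molecules of the two sides; electronic energies in the gas phase are used throughout. This step's reaction energy is 18.3 kcal/mol at M06-2X/def2-TZVP and 19.0 kcal/mol at ωB97M-V/def2-TZVP, a shift of +0.7 kcal/mol. Within the class, over 493 counted steps, the same change of level shifts the reaction energy by +0.8 kcal/mol in the median, by +0.4 kcal/mol to +1.5 kcal/mol in eight of ten; this step is among those counted and lies inside that span. With a further step of this class in hand, its reaction energy at M06-2X/def2-TZVP plus 0.8 kcal/mol stands for the one at ωB97M-V/def2-TZVP; the margin is 0.7 kcal/mol, that span's farthest reach from its median; such a margin covers the move from one level to the other and says nothing of the error left at the second. For this step the rule yields 18.3 kcal/mol plus 0.8 kcal/mol, that is 19.1 kcal/mol, where ωB97M-V/def2-TZVP gives 19.0 kcal/mol; 0.1 kcal/mol apart, inside the margin.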